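In `CC(=O)[N-:6]/[N+:9](C)=[N:3]/C`, the negatively charged N6 carries an acetyl group, the central N9, formally positive, carries a methyl group, and the other end, N3, carries a methyl group too. In `C[C:2]#[C:1]C(F)(F)F`, C1 bears the trifluoromethyl group and C2 bears a methyl group. The whole step as drawn is `CC(=O)[N-:6]/[N+:9](C)=[N:3]/C.C[C:2]#[C:1]C(F)(F)F>>CC(=O)[N:6]1[N:9](C)[N:3](C)[C:2](C)=[C:1]1C(F)(F)F`. As drawn, from left to right, this step is a 1,3-dipolar cycloaddition of an azimine to an alkyne. Two bonds form, N3-C2 and N6-C1. N3-N9 drops to a single bond, and C1-C2 drops from a triple to a double bond. The product as drawn holds a five-membered ring.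

How high is the barrier at the saddle point of this step? And what does that number become when the kind of energy, the level of theory or the medium is changed? Barriers are counted from the separated molecules; unless something else is named they are given in electronic energy, in the gas phase, at ωB97M-V/def2-TZVP//B3LYP-D3(BJ)/def2-SVP. On that footing the calculation gives a barrier of 14.5 kcal/mol in electronic energy above the separated molecules at ωB97M-V/def2-TZVP//B3LYP-D3(BJ)/def2-SVP in the gas phase.

What does the first correction to this bare number do? The saddle point now stands at a barrier of 16.1 kcal/mol in electronic energy with zero-point energy above the separated molecules at ωB97M-V/def2-TZVP//B3LYP-D3(BJ)/def2-SVP in the gas phase. The enthalpy of activation is the enthalpy of the saddle point minus the enthalpy of the starting molecules, with the thermal terms included on both sides. For this step it appears as a barrier of 15.2 kcal/mol in enthalpy above the separated molecules at ωB97M-V/def2-TZVP//B3LYP-D3(BJ)/def2-SVP in the gas phase. The next kind of energy brings a barrier of 31.0 kcal/mol in free energy (harmonic, 1 atm) above the separated molecules at ωB97M-V/def2-TZVP//B3LYP-D3(BJ)/def2-SVP in the gas phase. The treatment of the low modes is a further choice, and it leads to a barrier of 30.6 kcal/mol in free energy (low modes after Grimme, 1 atm) above the separated molecules at ωB97M-V/def2-TZVP//B3LYP-D3(BJ)/def2-SVP in the gas phase. The remaining choice is the standard state, which brings a barrier of 29.1 kcal/mol in free energy (harmonic, 1 M) above the separated molecules at ωB97M-V/def2-TZVP//B3LYP-D3(BJ)/def2-SVP in the gas phase and a barrier of 28.7 kcal/mol in free energy (low modes after Grimme, 1 M) above the separated molecules at ωB97M-V/def2-TZVP//B3LYP-D3(BJ)/def2-SVP in the gas phase.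

What happens when the structures stay fixed and only the electronic method is exchanged? Keeping the structures of the saddle point and of the minima on both sides as B3LYP-D3(BJ)/def2-SVP gave them, the barrier in electronic energy above the separated molecules in the gas phase is 7.0 kcal/mol at B3LYP-D3(BJ)/def2-SVP, 16.6 kcal/mol at B3LYP/6-31G(d), 12.3 kcal/mol at M06-2X/6-311+G(d,p), 10.2 kcal/mol at M06-2X/6-31G(d) and 14.5 kcal/mol at ωB97M-V/def2-TZVP. Set against the level of the geometry, in electronic energy in the gas phase, the change from B3LYP-D3(BJ)/def2-SVP to B3LYP/6-31G(d)//B3LYP-D3(BJ)/def2-SVP raises the barrier, counted from the separated molecules, by 9.6 kcal/mol. In the same comparison, in electronic energy in the gas phase, the change from B3LYP-D3(BJ)/def2-SVP to M06-2X/6-31G(d)//B3LYP-D3(BJ)/def2-SVP raises the barrier, counted from the separated molecules, by 3.2 kcal/mol, and in electronic energy in the gas phase, the change from B3LYP-D3(BJ)/def2-SVP to M06-2X/6-311+G(d,p)//B3LYP-D3(BJ)/def2-SVP raises the barrier, counted from the separated molecules, by 5.3 kcal/mol.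

Solvent enters last, through continuum models of two media. Going from the gas phase to a conductor-like polarizable continuum model of acetonitrile at B3LYP-D3(BJ)/def2-SVP, in electronic energy, raises the barrier, counted from the separated molecules, by 3.6 kcal/mol, and going from the gas phase to the SMD (solvation model based on density) continuum model of acetonitrile at B3LYP-D3(BJ)/def2-SVP, in electronic energy, raises the barrier, counted from the separated molecules, by 3.1 kcal/mol. For the second medium, going from the gas phase to a conductor-like polarizable continuum model of toluene at B3LYP-D3(BJ)/def2-SVP, in electronic energy, raises the barrier, counted from the separated molecules, by 2.1 kcal/mol, and going from the gas phase to the SMD (solvation model based on density) continuum model of toluene at B3LYP-D3(BJ)/def2-SVP, in electronic energy, raises the barrier, counted from the separated molecules, by 1.5 kcal/mol.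

Where does the step lead? The step ends with a reaction energy of -52.5 kcal/mol in electronic energy between the minima at the two ends of the path at ωB97M-V/def2-TZVP//B3LYP-D3(BJ)/def2-SVP in the gas phase. The same step shows a reaction energy of -51.3 kcal/mol in electronic energy between the minima at the two ends of the path at B3LYP-D3(BJ)/def2-SVP in the gas phase.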